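Which bonds have to be made and which broken in `CC(C)(Br)[C:8]#[CH:2].C[BH:1]C>>CC(C)(Br)/[CH:8]=[CH:2]/[B:1](C)C`? As drawn, from left to right, this step is a hydroboration of an alkyne by a free monomeric borane, boron and hydrogen adding to one side over four centres. You need two new bonds, C2-B1 and C8-H1, and you lose one, B1-H1. What are the molecules? On the left you have `[CH:2]#[C:8]C(C)(C)Br`, a terminal alkyne: C2 is its end carbon and carries a hydrogen, while C8 is bonded to a tertiary carbon bearing bromine and two methyl groups. Its partner is `C[BH:1]C`, dimethylborane, where B1 holds H1 and two methyl groups. And on the right? One molecule, `C[B:1](C)/[CH:2]=[CH:8]/C(C)(C)Br`, an alkenylborane. You read C2-C8 as a triple bond in the alkyne and as a double bond in this product. How does the drawing place the groups across that double bond? B1 and the bromine-bearing carbon stand trans to each other, and H1 stands cis to B1.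

For both reaction energies the reactant side's energy is taken off the product side's: a difference between the separate, relaxed molecules of the two sides; energies, geometries and harmonic frequencies alike come from B3LYP-D3(BJ)/def2-SVP, gas phase; the class is one in which two molecules become one; 298.15 K, every species an ideal gas at 1 atm. For this step the calculation gives a reaction energy of -56.8 kcal/mol in electronic energy and of -40.9 kcal/mol in free energy: its correction is +15.9 kcal/mol. +11.9 kcal/mol is the entropy term by itself: two freely moving molecules have become one, which trades translation and rotation for vibration; the rest of the correction, +4.0 kcal/mol, is zero-point energy and thermal enthalpy. For the 22,021 computed steps of whatever class in which two molecules become one, the largest with 28 non-hydrogen atoms, the correction has a median of +18.1 kcal/mol, and four in five lie between +16.1 kcal/mol and +19.7 kcal/mol; where no class is known, add 18.1 kcal/mol to the electronic reaction energy and keep a margin of 2.0 kcal/mol. That count is mostly of cycloadditions, though, and a whole class of any kind can lie outside its margin, often at about 15 kcal/mol. For the 104 steps counted in this class alone the correction has a median of +15.4 kcal/mol and spans +13.8 kcal/mol to +16.6 kcal/mol in four cases of five; the step told here stands inside that range. The class's rule gives a further step's reaction energy in free energy as its electronic reaction energy plus 15.4 kcal/mol, give or take 1.6 kcal/mol, that range's farthest reach from its median; such a margin covers the correction alone and says nothing of how accurate either reaction energy is. The coarser rule, worked on this step, gives -38.7 kcal/mol where the calculation has -40.9 kcal/mol: 2.2 kcal/mol apart, outside the coarser rule's margin of 2.0 kcal/mol. The class's rule on this step: -56.8 kcal/mol plus 15.4 kcal/mol gives -41.4 kcal/mol, 0.5 kcal/mol from the computed -40.9 kcal/mol, inside the class's margin of 1.6 kcal/mol; on this step the class's rule is the closer of the two.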